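`Cl[c:4]1o[cH:6][cH:7][cH:2]1.CC(=O)OC[CH:3]=[O:1]>>CC(=O)OC[C@@H:3]1[C@:4]2(Cl)O[C@@H:6]([CH:7]=[CH:2]2)[O:1]1`

`CO[c:4]1o[cH:6][cH:7][cH:2]1.CC(=O)OC[CH:3]=[O:1]>>CO[C@@:4]12O[C@@H:6]([CH:7]=[CH:2]1)[O:1][C@@H:3]2COC(C)=O`

Taken from left to right as drawn, each of the two reactions is a hetero-Diels-Alder reaction of a diene with a heterodienophile.

Same in the chloro member and the methoxy member: the aldehyde on the left-hand side, whose carbonyl is C3-O1 and whose C3 carries an acetoxymethyl group, and the five-membered furan ring of its partner, running C4, C2, C7, C6 and back through the ring oxygen. Each left-hand side is two separate molecules. Each right-hand side is one bicyclic molecule: a new six-membered ring C4, C3, O1, C6, C7, C2, with the furan's ring oxygen bridging C4 and C6. New on the right in both members: C4-C3 and C6-O1, two bonds that form. Gone are three double bonds of the left-hand side: C4-C2 drops to a single bond, C7-C6 drops to a single bond, and C3-O1 drops to a single bond. C2-C7 rises to a double bond. Now the one changed group: the chloro member has a chlorine atom on C4, the methoxy member a methoxy group on C4. On the left-hand side, C4 is the furan carbon bonded to the ring oxygen; on the right-hand side, it is a bridgehead and one end of the new C4-C3 bond. On both sides, then, the group sits directly on an atom whose bonds change.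

The structures of reactants and products were optimised once, at B3LYP-D3(BJ)/def2-SVP, and both levels use them; a reaction energy is, for both members, the difference between the separate, relaxed molecules of the two sides, left-hand side subtracted from right-hand side; lower means further towards the negative; at 1.0 kcal/mol or less apart, two reaction energies are too close to call; only the level changes; the reaction energies stay electronic and in the gas phase.

The chloro member has a reaction energy of 2.4 kcal/mol at B3LYP-D3(BJ)/def2-SVP, the methoxy member one of 0.6 kcal/mol: a difference of 1.8 kcal/mol, and the methoxy member lies lower.

The reaction energies at ωB97M-V/def2-TZVP are -1.5 kcal/mol (the chloro member) and -2.6 kcal/mol (the methoxy member); the methoxy member's reaction energy is the lower of the two, by 1.1 kcal/mol.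

On paper, the methoxy member's reaction forwards and the chloro member's backwards add up to an exchange, whose energy is the methoxy member's reaction energy less the chloro member's.

The shifts from B3LYP-D3(BJ)/def2-SVP to ωB97M-V/def2-TZVP are -3.9 kcal/mol (the chloro member) and -3.2 kcal/mol (the methoxy member); the difference was -1.8 kcal/mol and becomes -1.1 kcal/mol: a change of 0.7 kcal/mol.

Within the class (1,499 counted pairs from 1,358 reactions), signs aside, the median is 1.3 kcal/mol for a reaction energy's shift and 0.5 kcal/mol for a difference's change, and 1.3 kcal/mol bounds the change in eight pairs out of ten; of 1,075 pairs with a lower member at B3LYP-D3(BJ)/def2-SVP, that member is still the lower at ωB97M-V/def2-TZVP in 960, the other one in 2, and the call is too close in 113; this pair is one of the pairs counted for the class.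

Looking ahead to the next pair of this class, take the difference at ωB97M-V/def2-TZVP to be its value at B3LYP-D3(BJ)/def2-SVP: within 1.3 kcal/mol of that value eight times out of ten; in 960 of the 1,075 ranked pairs the lower member stays the same; single reaction energies are shifted at least twice as much, 1.3 kcal/mol against 0.5 kcal/mol in the median; the 1.3 kcal/mol reflects how the differences scatter, not how accurate either level is.

Held against that rule, this pair's difference changes by 0.7 kcal/mol, within the rule's 1.3 kcal/mol; the ranking is the same both times: the methoxy member lies lower at B3LYP-D3(BJ)/def2-SVP and at ωB97M-V/def2-TZVP.

How often such an estimate holds was counted on some computed cases of the class; for further cases it may hold less often.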